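`C/[C:8](=C/N)[O:2][C:1](=O)[NH:4]C`

C8 carries a methyl group and O2, and its double bond runs to a carbon that bears an amino group. O2 links C8 to the carbonyl carbon C1, and C1 also holds N4, which bears a methyl group. The reaction as drawn is `C/[C:8](=C/N)[O:2][C:1](=O)[NH:4]C>>C/[C:8](=C/N)[NH:4]C.O=[C:1]=[O:2]`. N4-C8 forms, C8-O2 breaks, C1-N4 breaks and C1-O2 rises to a double bond, and carbon dioxide leaves. C8, O2, C1 and N4 form a ring of four atoms at the transition state.

From the structures one would expect the amino group on the far alkene carbon to push electron density toward C8. That amino group should stabilise a developing cation at C8. The forecaster reasoned that C8-O2 would then be the weakest link and the first bond to stretch. The forecaster expected N4 to swing onto C8 only once that separation had advanced. C1-N4 should then collapse with the release of carbon dioxide. The forecaster concluded that the path would run in two stages through one saddle point. The four-centre geometry should make the barrier high, above the range of ordinary pericyclic rearrangements. The forecaster argued that the leaving oxygen would have to separate before the nitrogen could bond. The transition state should sit roughly midway along the bond changes.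

For the energies, barriers are counted from the minimum at the reactant end of the path; unless something else is named they are given in electronic energy, in the gas phase, at B3LYP-D3(BJ)/def2-SVP. Charges are IAO charges and bond orders are Wiberg bond orders in the IAO basis. Along the path, the bonds to watch are N4-C8, C8-O2 and C1-N4: at 25% of the stretch of the path in which the bonds change the electronic energy at B3LYP-D3(BJ)/def2-SVP in the gas phase is 16.1 kcal/mol above the minimum at the reactant end of the path, with N4-C8 at 2.46 Å (bond order 0.01), C8-O2 at 1.42 Å (0.92), C1-N4 at 1.42 Å (0.99).

Where does the transition state lie? The transition state lies at 55% of the stretch of the path in which the bonds change. The blind forecast that the transition state would be central holds: judged by how far the bond changes have come, the transition state is central. The saddle point carries a 58.1 kcal/mol barrier in electronic energy above the minimum at the reactant end of the path at B3LYP-D3(BJ)/def2-SVP in the gas phase. At a second level it carries a 57.9 kcal/mol barrier in electronic energy above the minimum at the reactant end of the path at ωB97M-V/def2-TZVP//B3LYP-D3(BJ)/def2-SVP in the gas phase. On the height of this saddle point, the blind forecast of 42.0 kcal/mol for the barrier in electronic energy above the minimum at the reactant end of the path at B3LYP-D3(BJ)/def2-SVP in the gas phase was 16.1 kcal/mol too low.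

Do the bonds change together or one after the other? The blind forecast that the path would run in two stages does not hold: along the path the bonds change in one stage. Bond by bond, C8-O2 reaches half of its change at 54% of the stretch of the path in which the bonds change; N4-C8 reaches half of its change at 56% of that stretch; C1-N4 reaches half of its change at 73% of that stretch. Concerning the sequence, the blind forecast that C8-O2 would change before N4-C8 along the path stays open: the calculation does not settle it.

The bond C1-N4 comes next: at 99% of the stretch of the path in which the bonds change the electronic energy at B3LYP-D3(BJ)/def2-SVP in the gas phase is 0.5 kcal/mol above the minimum at the reactant end of the path, with N4-C8 at 1.42 Å (bond order 1.04), C8-O2 at 2.69 Å (0.00), C1-N4 at 2.10 Å (0.23). The point at 99% of that stretch is not the path's end: its energy stands 9.4 kcal/mol above the minimum at the product end of the path. The step has a -8.9 kcal/mol reaction energy in electronic energy between the minima at the two ends of the path at B3LYP-D3(BJ)/def2-SVP in the gas phase.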